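Notes to self on this nitrone and alkyne pair, starting from the drawings. The nitrone `C/[N+:7]([O-:5])=[CH:9]/c1ccccc1F` has its oxygen, O5, on N7, and N7 also carries a methyl group. C9, the carbon end of the dipole, is double-bonded to N7 and bears one hydrogen and a phenyl ring with a fluorine ortho to the point of attachment. The alkyne `c1coc([C:8]#[CH:3])n1` has two distinct ends. C3 carries only a hydrogen. C8 carries a five-membered heteroaryl ring with one oxygen and one nitrogen, joined through the ring carbon between those two atoms. The nitrone's two ends, C9 and O5, each have to find one alkyne carbon, and there are two ways to pair them.

First way, the substituted carbon at carbon path: `C/[N+:7]([O-:5])=[CH:9]/c1ccccc1F.c1coc([C:8]#[CH:3])n1>>C[N:7]1[O:5][CH:3]=[C:8](c2ncco2)[C@@H:9]1c1ccccc1F`. Here C9-C8 forms and O5-C3 forms, giving `CN1OC=C(c2ncco2)[C@@H]1c1ccccc1F`. Second way, the substituted carbon at oxygen path: `C/[N+:7]([O-:5])=[CH:9]/c1ccccc1F.c1coc([C:8]#[CH:3])n1>>C[N:7]1[O:5][C:8](c2ncco2)=[CH:3][C@@H:9]1c1ccccc1F`. Here C9-C3 forms and O5-C8 forms, giving `C[N:7]1[O:5][C:8](c2ncco2)=[CH:3][C@@H:9]1c1ccccc1F`. On both paths C9-N7 drops to a single bond. Both products are five-membered rings made of N7, O5, C3, C8 and C9, and the old triple bond stays in the ring as a double bond. What differs is which alkyne carbon ends up on O5, and with it whether the heteroaryl ring sits next to C9 or next to O5.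

From the structures alone, the forecaster reasoned that C9 should go onto the terminal C3. It thought that C9 and C8 would otherwise each carry a ring on adjacent positions of the forming ring. The forecaster argued that the heteroaryl ring would polarize the triple bond and leave C3 as the more electrophilic end. The forecaster then mistook C9 for the end of the dipole that donates, though a nitrone's nucleophilic end is the oxygen, O5. On that premise, the forecaster judged that these two effects would pull the same way and that neither would be extreme. The forecaster expected that the substituted carbon at oxygen path would have the lower barrier, by a moderate margin.

Unless something else is named, an energy here is an electronic energy at ωB97M-V/def2-TZVP on geometries from B3LYP-D3(BJ)/def2-SVP in the gas phase and a barrier is counted from the separated molecules. On the order of the two barriers, the blind forecast that the substituted carbon at oxygen path would have the lower barrier does not hold: the barrier in electronic energy above the separated molecules at ωB97M-V/def2-TZVP//B3LYP-D3(BJ)/def2-SVP in the gas phase on the substituted carbon at carbon path, 11.5 kcal/mol, is lower than that on the substituted carbon at oxygen path, 13.7 kcal/mol. The blind forecast of 2.5 kcal/mol for the gap by which the substituted carbon at oxygen path would lie below the other, both barriers taken in electronic energy above the separated molecules at ωB97M-V/def2-TZVP//B3LYP-D3(BJ)/def2-SVP in the gas phase, came out 4.7 kcal/mol too large.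

Written as a plain difference, the barrier in electronic energy above the separated molecules at ωB97M-V/def2-TZVP//B3LYP-D3(BJ)/def2-SVP in the gas phase of the substituted carbon at oxygen path lies 2.2 kcal/mol above that of the substituted carbon at carbon path. The substituted carbon at carbon path is favoured over the substituted carbon at oxygen path, of the paths computed. Turning to the products, the reaction energy in electronic energy between the separate, relaxed molecules of the two sides at ωB97M-V/def2-TZVP//B3LYP-D3(BJ)/def2-SVP in the gas phase on the substituted carbon at carbon path, -51.8 kcal/mol, is lower than that on the substituted carbon at oxygen path, -49.3 kcal/mol.

What tells the two transition states apart? At each of them the reacting atoms form a ring of five atoms. For the next part, the bond orders are of Wiberg's kind, in the IAO basis and the charges are IAO charges, at B3LYP-D3(BJ)/def2-SVP. The transition state is early in both paths. The two paths are about the same in the mean share of their change in bond order that the two forming bonds have made, the charge on C9 and the synchronicity, all at the transition state.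

That brings me to the charges on O5 and on the two alkyne carbons, where the pairing differs. On the substituted carbon at carbon path, O5 meets C3 and C9 meets C8. That saddle point shows a charge of -0.39 e on O5 at the transition state of the substituted carbon at carbon path, a charge of -0.12 e on C8 and a charge of -0.09 e on C3. On the substituted carbon at oxygen path the partners swap, with O5 meeting C8 and C9 meeting C3. That saddle point shows a charge of -0.42 e on O5 at the transition state of the substituted carbon at oxygen path, a charge of -0.21 e on C3 and a charge of 0.00 e on C8. Side by side for the oxygen, the charge on O5 at the transition state of the substituted carbon at carbon path, -0.39 e, is more positive than that at the transition state of the substituted carbon at oxygen path, -0.42 e.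

For a second look at the two barriers, the barrier in electronic energy above the separated molecules at B3LYP-D3(BJ)/def2-SVP in the gas phase on the substituted carbon at carbon path, 7.5 kcal/mol, is lower than that on the substituted carbon at oxygen path, 9.6 kcal/mol.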